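How high is the barrier for this fragmentation, and how close can someone come who has only the drawing?

Begin with what the forecaster could see. It had the reaction as drawn, `C[N:4]([OH:8])[CH:2](C)[CH:9]=O>>C/[N:4]=[CH:2]/C.O=[CH:9][OH:8]`, along with the list of bonds that change and the level and medium of the calculation. It had no number from the calculation at all.

Read the drawing as it did. N4 carries a methyl group, the hydroxyl oxygen O8 and C2. C2 carries a methyl group and the aldehyde carbon C9. On the product side C9 holds O8 as well as its own carbonyl oxygen, and C2-N4 rises to a double bond. The new bond is C9-O8, and the bonds that break are C2-C9 and N4-O8. The reacting atoms C2, N4, O8 and C9 make a ring of four atoms at the transition state.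

From these structures the forecaster reasoned that a ring of four atoms would give poor overlap and cost energy. It expected O8 to attack the aldehyde carbon C9 readily as a good electrophile. It thought the N4-O8 bond intrinsically weak, and it argued that the nitrogen lone pair should push out C2-C9 as the imine formed. The forecaster concluded that the barrier would sit well under that of a purely homolytic fragmentation. The forecaster reasoned that the oxygen attack would be fairly advanced at the transition state. It expected carbon-carbon cleavage to trail that attack, with C2-C9 clearly stretched. The forecaster concluded that bond making and bond breaking would have come about equally far, and that the transition state would sit centrally between reactant and products.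

Turn now to the calculation, which locates a saddle point with a single imaginary frequency of 694i cm-1. One convention first: barriers are counted from the minimum at the reactant end of the path; unless something else is named they are given in electronic energy, in the gas phase, at ωB97M-V/def2-TZVP//B3LYP-D3(BJ)/def2-SVP. For this step the calculation gives a barrier of 50.7 kcal/mol in electronic energy above the minimum at the reactant end of the path at ωB97M-V/def2-TZVP//B3LYP-D3(BJ)/def2-SVP in the gas phase. The blind forecast of 36.0 kcal/mol for the barrier in electronic energy above the minimum at the reactant end of the path at ωB97M-V/def2-TZVP//B3LYP-D3(BJ)/def2-SVP in the gas phase was 14.7 kcal/mol too low. Across the whole step there is a reaction energy in electronic energy between the minima at the two ends of the path at ωB97M-V/def2-TZVP//B3LYP-D3(BJ)/def2-SVP in the gas phase that comes to -47.3 kcal/mol.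

Now the saddle point itself, bond by bond. The new carbon-oxygen bond ends up with C9-O8 at 1.33 Å at the product end of the path, and the optimised saddle point has C9-O8 at 1.72 Å at the transition state. The forecast of 1.85 Å for C9-O8 was 0.13 Å too long, which counts as a hit. The carbon-carbon bond starts from C2-C9 at 1.53 Å at the reactant end of the path and stands at C2-C9 at 1.69 Å at the transition state. The forecast of 2.05 Å for C2-C9 was 0.36 Å too long. In the nitrogen-oxygen bond the calculation has N4-O8 at 1.41 Å at the reactant end of the path, then N4-O8 at 1.94 Å at the transition state.

For the electrons, note that charges are IAO charges and bond orders are Wiberg bond orders in the IAO basis, at B3LYP-D3(BJ)/def2-SVP. The saddle point carries a bond order of 0.54 for C9-O8 at the transition state, a bond order of 0.69 for C2-C9 and a bond order of 0.45 for N4-O8. The carbon-nitrogen bond has a bond order of 1.19 for C2-N4. Among the charges, C9 carries a charge of 0.24 e on C9 at the reactant end of the path and a charge of 0.32 e on C9 at the transition state. O8 carries a charge of -0.44 e on O8 at the reactant end of the path and a charge of -0.51 e on O8 at the transition state.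

Converting those bond orders into progress, C9-O8 stands at 46% of its change in bond order. C2-C9 stands at 28% of its change in bond order, and N4-O8 stands at 58% of its change in bond order. On the sequence of those two, along the path C2-C9 lags behind N4-O8. Over the step as a whole, along the path the bonds change in one stage. On average the three forming and breaking bonds stand at 44% of their change in bond order at the transition state. Last, the position of the saddle point on the path: the blind forecast that the transition state would be central holds: the saddle point is central.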